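How high a barrier stands between the two ends of this single step? Start with the drawing, labels included: `C[O:3][C:9][CH2:5]c1ccc(Cl)cc1>>C[O:3]/[CH:9]=[CH:5]/c1ccc(Cl)cc1`. The step drawn here, read from left to right, is a 1,2-shift of hydrogen in a singlet carbene.

Read the left side with me. C9 has just two neighbours, O3 and C5, and carries no hydrogen. O3 bears a methyl group. C5 holds the chlorine-bearing ring, H5 and one further hydrogen. Now the right side: C9 carries the former H5, and a double bond joins it to C5. What has to change, then? H5-C9 forms, H5-C5 breaks, and C5-C9 rises to a double bond.

You need reference lengths for the moving hydrogen, and the two ends of the path supply them: H5-C5 at 1.11 Å at the reactant end of the path, and H5-C9 at 1.09 Å at the product end of the path. And at the saddle point? The optimised structure has H5-C9 at 1.32 Å and H5-C5 at 1.33 Å at the transition state.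

How far has each bond come there? Before you answer, fix the terms: by bond order is meant the Wiberg bond order in the IAO basis, by charge the IAO charge, at B3LYP-D3(BJ)/def2-SVP. The two bonds to the hydrogen show a bond order of 0.45 for H5-C9 at the transition state and a bond order of 0.45 for H5-C5. In terms of progress, H5-C9 has made 46% of its change in bond order, and H5-C5 has made 51% of its change in bond order.

What about the framework around the hydrogen? C5-C9 has a bond order of 1.39 for C5-C9. O3-C9 is drawn single on both sides, and the calculation has a bond order of 1.21 for O3-C9.

Does charge shift as the hydrogen moves? Compare each atom at two points. For the hydrogen, you find a charge of 0.12 e on H5 at the reactant end of the path beside a charge of 0.23 e on H5 at the transition state. The carbon it leaves has a charge of -0.28 e on C5 at the reactant end of the path beside a charge of -0.18 e on C5 at the transition state. The carbon receiving it has a charge of 0.00 e on C9 at the reactant end of the path beside a charge of -0.11 e on C9 at the transition state.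

Where does all this place the transition state? The saddle point is central, and along the path the bonds change in one stage.

Now for the energies. Unless something else is named, an energy here is a free energy (low modes after Grimme, 1 atm) at ωB97M-V/def2-TZVP on geometries from B3LYP-D3(BJ)/def2-SVP in the gas phase, and a barrier is counted from the minimum at the reactant end of the path. So back to the opening question: the calculation gives a barrier in free energy (low modes after Grimme, 1 atm) above the minimum at the reactant end of the path at ωB97M-V/def2-TZVP//B3LYP-D3(BJ)/def2-SVP in the gas phase that comes to 18.9 kcal/mol. And where does the step end? It closes with a -47.7 kcal/mol reaction energy in free energy (low modes after Grimme, 1 atm) between the minima at the two ends of the path at ωB97M-V/def2-TZVP//B3LYP-D3(BJ)/def2-SVP in the gas phase.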